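I begin with the bonds in `Cl[C:1]#[N+:5][O-:4].N#CC[N:6]=[CH2:8]>>N#CC[N:6]1[C:1](Cl)=[N:5][O:4][CH2:8]1`. C1-N6 has to form and O4-C8 has to form, and no drawn bond is cut outright. N6-C8 drops to a single bond. C1-N5 is drawn triple on the left and double on the right. The chlorine stays on C1, the cyanomethyl group stays on N6, and the new ring holds five atoms: C1, N5, O4, C8 and N6. As drawn, from left to right, this step is a 1,3-dipolar cycloaddition of a nitrile oxide to an imine.

What do I mean by the barrier of this step? How high is it, and how far does the number move when I change what I count? I fix my terms now. The level is ωB97M-V/def2-TZVP//B3LYP-D3(BJ)/def2-SVP in the gas phase and the energies are given in electronic energy, unless something else is named; a barrier is counted from the separated molecules. For the saddle point of this step I write down a barrier in electronic energy above the separated molecules at ωB97M-V/def2-TZVP//B3LYP-D3(BJ)/def2-SVP in the gas phase that comes to 9.8 kcal/mol.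

Now I walk through the kinds of energy. Next on my list stands a barrier in electronic energy with zero-point energy above the separated molecules at ωB97M-V/def2-TZVP//B3LYP-D3(BJ)/def2-SVP in the gas phase that comes to 10.8 kcal/mol. Then I write a barrier in enthalpy above the separated molecules at ωB97M-V/def2-TZVP//B3LYP-D3(BJ)/def2-SVP in the gas phase that comes to 9.8 kcal/mol. I also note that going from electronic energy to enthalpy at B3LYP-D3(BJ)/def2-SVP in the gas phase moves the barrier, counted from the separated molecules, by 0.0 kcal/mol, which counts as about the same.

The free energy of activation is the difference in Gibbs free energy between the saddle point and the separated reactants at the chosen temperature and standard state. I take the plain harmonic treatment and reach a barrier in free energy (harmonic, 1 atm) above the separated molecules at ωB97M-V/def2-TZVP//B3LYP-D3(BJ)/def2-SVP in the gas phase that comes to 23.7 kcal/mol. I note that going from electronic energy to free energy (harmonic, 1 atm) at B3LYP-D3(BJ)/def2-SVP in the gas phase raises the barrier, counted from the separated molecules, by 13.9 kcal/mol. I swap the treatment of the low modes and get a barrier in free energy (low modes after Grimme, 1 atm) above the separated molecules at ωB97M-V/def2-TZVP//B3LYP-D3(BJ)/def2-SVP in the gas phase that comes to 23.1 kcal/mol. I note too that going from electronic energy to free energy (low modes after Grimme, 1 atm) at B3LYP-D3(BJ)/def2-SVP in the gas phase raises the barrier, counted from the separated molecules, by 13.3 kcal/mol. Now I change the standard state, with the harmonic treatment back in place, and write a barrier in free energy (harmonic, 1 M) above the separated molecules at ωB97M-V/def2-TZVP//B3LYP-D3(BJ)/def2-SVP in the gas phase that comes to 21.8 kcal/mol. Here going from electronic energy to free energy (harmonic, 1 M) at B3LYP-D3(BJ)/def2-SVP in the gas phase raises the barrier, counted from the separated molecules, by 12.0 kcal/mol. With both changes made I arrive at a barrier in free energy (low modes after Grimme, 1 M) above the separated molecules at ωB97M-V/def2-TZVP//B3LYP-D3(BJ)/def2-SVP in the gas phase that comes to 21.2 kcal/mol. In that case going from electronic energy to free energy (low modes after Grimme, 1 M) at B3LYP-D3(BJ)/def2-SVP in the gas phase raises the barrier, counted from the separated molecules, by 11.4 kcal/mol.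

I return to electronic energy, keep the structures and change only the method. The barrier in electronic energy above the separated molecules in the gas phase, always with the saddle point and the minima on both sides as optimised at B3LYP-D3(BJ)/def2-SVP, comes to 4.8 kcal/mol at B3LYP-D3(BJ)/def2-SVP, 12.8 kcal/mol at M06-2X/def2-TZVP, 8.0 kcal/mol at PBE0-D3(BJ)/def2-TZVP, 9.6 kcal/mol at ωB97X-D/6-311+G(d,p) and 9.8 kcal/mol at ωB97M-V/def2-TZVP. I take each method in turn. To start, set against B3LYP-D3(BJ)/def2-SVP, PBE0-D3(BJ)/def2-TZVP//B3LYP-D3(BJ)/def2-SVP raises the barrier, counted from the separated molecules, by 3.2 kcal/mol, both in electronic energy in the gas phase. Next, set against B3LYP-D3(BJ)/def2-SVP, ωB97X-D/6-311+G(d,p)//B3LYP-D3(BJ)/def2-SVP raises the barrier, counted from the separated molecules, by 4.8 kcal/mol, both in electronic energy in the gas phase. Finally, set against B3LYP-D3(BJ)/def2-SVP, M06-2X/def2-TZVP//B3LYP-D3(BJ)/def2-SVP raises the barrier, counted from the separated molecules, by 8.0 kcal/mol, both in electronic energy in the gas phase.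

Where does the step lead? The path ends with a -41.7 kcal/mol reaction energy in electronic energy between the minima at the two ends of the path at B3LYP-D3(BJ)/def2-SVP in the gas phase. The step shows a -49.3 kcal/mol reaction energy in electronic energy between the minima at the two ends of the path at ωB97M-V/def2-TZVP//B3LYP-D3(BJ)/def2-SVP in the gas phase.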